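The forecaster could see the drawn structures, the bonds that change and the question put to it. It could see no number of the calculation, neither an energy nor a length. The step it looked at is `CCS[C@](C)([N@@H+:3](CC/N=c1\c(O)c(O)\c1=N/C)Cc1ccc(CN2CCCCC2)o1)[O-:9].c1cc[nH:10][c:1](=[O:8])c1>>Oc1c(O)c(=N\CC[N:3]([C@@]([OH:9])(C)SCC)Cc2ccc(CN3CCCCC3)o2)/c1=N/C.[OH:8][c:1]1[n:10]cccc1`.

In the substrate N3 carries H3 and a formal positive charge, and O9 carries a formal negative charge. N3 and O9 stand on one carbon, which also bears a methyl group and a sulfur with an ethyl group. In the pyridone H10 is bonded to the ring nitrogen N10, and O8 is bonded to C1. The bonds O9-H10 and H3-O8 form, while N3-H3 and N10-H10 break. The change drawn is a proton relay through 2-pyridone that turns a zwitterionic tetrahedral adduct into the neutral one.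

What should the barrier be? The forecaster reasoned that the charges on N3 and O9 would be poorly stabilised in the gas phase. It expected the reactant to be high in energy. Neutralising those charges should release a great deal of energy, even after the supposed cost of what the forecaster mistook for the less favourable tautomer of the pyridone; in the gas phase the free hydroxy form is in fact slightly the more stable. The forecaster concluded that a step of this kind should have a low barrier. The forecaster argued that the heavy atoms would need to move only slightly.

Where should the two hydrogens stand at the saddle point? The forecaster judged O9 to be by far the strongest base present and the N10-H10 bond to be fairly acidic. H10 should therefore be largely on O9, with O9-H10 slightly longer than a normal hydroxyl bond. The forecaster pictured O8 then pulling H3 from N3. H3 should be in flight, closer to N3 or near the midpoint, with the bond to O8 only partly formed.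

How high is the barrier in the calculation? The origin of both geometries and energies is a neural network potential named OrbMol v2. The scale is gas-phase electronic energy, from the minimum on the reactant side; at the reactant end the molecules lie together as a single complex. For the step as a whole there is a reaction energy of -2.6 kcal/mol between the path's two minima, the products staying together as one complex. At this level, and between these minima, the step releases less energy than the forecaster expected. The climb to the saddle point comes out as a barrier of 5.5 kcal/mol. The blind forecast of 3.0 kcal/mol for the barrier came out 2.5 kcal/mol too low. One conformer and arrangement of the partners was followed, and a lower one is not ruled out.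

Where does H10 stand at the saddle point? The bond orders are Wiberg values, by GFN2-xTB. The reactant has an N10-H10 distance of 1.04 Å at the reactant end of the path, and the saddle point has N10-H10 at 1.34 Å at the saddle point. Beside these lengths stand an N10-H10 bond order of 0.37 and an O9-H10 bond order of 0.50. On the oxygen side, the product has O9-H10 at 1.00 Å at the product end, and the saddle point has O9-H10 at 1.16 Å at the transition state. The forecast of 1.12 Å for O9-H10 proved 0.04 Å too short.

And where does H3 stand? In the reactant the calculation shows N3-H3 of length 1.06 Å in the path's first minimum, and the saddle point has N3-H3 measuring 1.12 Å in the transition structure. N10-H10 in the transition state, 1.34 Å, is longer than N3-H3, 1.12 Å. The two bonds to H3 carry an N3-H3 bond order of 0.66 at the saddle point and an H3-O8 bond order of 0.23. At O8 the calculation also has an O8-C1 bond order of 1.38. The product has H3-O8 of length 0.99 Å at the path's product end, and the saddle point has H3-O8 at 1.44 Å in the transition structure. The forecast of 1.42 Å for H3-O8 lay 0.02 Å too short. The potential approximates ωB97M-V with def2-TZVPD. To match DFT on like steps, the energy of the saddle point was lowered by three tenths of a kcal/mol. Zero-point energy is left out of the electronic energies, and a hydrogen moves in this step. Not drawn is a hydrogen bond at all three points, from a hydroxyl hydrogen of the substrate to O9.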